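The question is what the step `[H]/N=[CH:1]\[C:3](=C)C.N[NH2:7]>>C=[CH:3]C.[H]/N=[CH:1]\[NH:7]N` does to its atoms and what its barrier is in two kinds of calculation on the same geometries. The class of this step gathers steps that start from two molecules, drawn from a public data set and recomputed alike, in each of which, as here, a carbon-hydrogen bond forms, a carbon-nitrogen bond forms, a carbon-carbon bond breaks and a hydrogen-nitrogen bond breaks. The class takes in which changing bonds share an atom and leaves out all else in a structure; in size the members go up to 10 non-hydrogen atoms.

C1 bears one hydrogen and a double bond to an imine nitrogen, which carries a hydrogen of its own. Its neighbour C3 bears a methyl group and a double bond to a methylene end, and the single bond C3-C1 joins this alkene carbon to the imine carbon. The partner is hydrazine: N7 bears H7, a second hydrogen and an amino group. C3-C1 breaks and N7-H7 breaks; C1-N7 forms and C3-H7 forms. At the saddle point the reacting atoms C1, C3, N7 and H7 form a ring of four atoms. The products are two separate molecules. One is propene, in which C3 now bears the former H7, the methyl group and the methylene end. In the other, C1 now bears N7 beside its hydrogen and its imine nitrogen, and N7 bears C1, its remaining hydrogen and the amino group.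

Both barriers are electronic energies in the gas phase, counted from the separated molecules, on geometries from B3LYP-D3(BJ)/def2-SVP. At B3LYP/def2-SVP this step's barrier is 75.0 kcal/mol, at B3LYP-D3(BJ)/def2-SVP 69.7 kcal/mol: a move by -5.3 kcal/mol. The 90 steps of its class computed alike show -6.2 kcal/mol in the median for that change, eight of ten between -7.7 kcal/mol and -4.5 kcal/mol: this step lies inside that span. For a next step of this class computed alike, add the class's median to its barrier at B3LYP/def2-SVP and allow 1.7 kcal/mol either way for the barrier at B3LYP-D3(BJ)/def2-SVP: the sum lay that near in eight of ten or more of the steps counted. With nothing added this step's barriers at B3LYP/def2-SVP and at B3LYP-D3(BJ)/def2-SVP lie 5.3 kcal/mol apart; once the median is added the distance is 0.9 kcal/mol (the sum: 68.8 kcal/mol): within the allowance. This step is itself among the 90 steps counted.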